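The forecaster could see the two structures, the bond to be made, the level, the medium and the question asked; it could see no number of the calculation. The reaction as drawn is `Fc1cccc(/[N:6]=[CH:2]/[C:7](C(F)(F)F)=[N+:3]=[N-:5])c1>>Fc1cccc(-[n:6]2[n:5][n:3][c:7](C(F)(F)F)[cH:2]2)c1`. As drawn, from left to right, this step is a ring closure of an alpha-diazoimine to a 1,2,3-triazole.

On the open side, N6 carries the fluorophenyl group and is double-bonded to C2, which bears one hydrogen. C2 is joined to C7, and C7 bears the trifluoromethyl group. C7 is also the carbon of the diazo unit, whose chain runs on through N3 to the terminal N5. N6-N5 forms, and a five-membered ring of N6, C2, C7, N3 and N5 closes. In the drawn triazole, the fluorophenyl group stays on N6 and the trifluoromethyl group stays on C7.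

The forecaster reasoned that the pi electrons of the open chain would run from N6 through C2 and C7 to N3 and N5. It pictured the ends of the chain rotating together, and it expected the lone pair of N6 to engage N5. The forecaster argued that the trifluoromethyl group would make N5 a better acceptor and would lower the barrier somewhat. It also expected that group to keep the diazo unit nearly coplanar with the imine. The forecaster thought that the lone pair on N6 would stay readily available beside the fluorophenyl group. The main cost should be the loss of conjugation as the chain folds, and some bending at the diazo unit should add to it. The forecaster inferred its barrier from these two costs. Since the triazole should be much more stable than the open chain, the transition state should come early along the path. The forecaster concluded that the two ends would need only a partial approach for the orbital overlap to commit the system. The forming bond would therefore still be longer than its final length at the saddle point.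

The path has a single stage, and the saddle point has a single imaginary frequency of 150i cm-1. The closed ring has N6-N5 at 1.36 Å at the product end of the path. How close do N5 and N6 come at the top of the path? The optimised structure has N6-N5 at 2.33 Å at the transition state. The forecast of 2.10 Å for N6-N5 turned out 0.23 Å too short.

The electronic picture comes next. By bond order is meant the Wiberg bond order in the IAO basis, by charge the IAO charge, at B3LYP-D3(BJ)/def2-SVP. On N6 the calculation has a charge of -0.29 e on N6 at the reactant end of the path and a charge of -0.25 e on N6 at the transition state. On N5 it has a charge of -0.02 e on N5 at the reactant end of the path and a charge of 0.00 e on N5 at the transition state. The two nitrogen contacts of the diazo end appear as an N6-N5 bond order of 0.28 and an N3-N5 bond order of 2.27. The backbone of the chain shows a C2-C7 bond order of 1.19 and an N6-C2 bond order of 1.68. N6-N5 has made 19% of its change in bond order. The blind forecast that the transition state would be early holds: the transition state is early.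

The energies remain. What follows is electronic energy at ωB97M-V/def2-TZVP on geometries from B3LYP-D3(BJ)/def2-SVP in the gas phase, with each barrier counted from the reactant at its lowest located minimum, wherever nothing else is named. The step as a whole comes with a -23.6 kcal/mol reaction energy in electronic energy between the reactant and the product, each at its lowest located minimum at ωB97M-V/def2-TZVP//B3LYP-D3(BJ)/def2-SVP in the gas phase. A continuum medium is the next thing to try on the climb. Going from the gas phase to the SMD (solvation model based on density) continuum model of acetonitrile at B3LYP-D3(BJ)/def2-SVP, in electronic energy, moves the barrier, counted from the reactant at its lowest located minimum, by 0.2 kcal/mol: the two values count as about the same. For the other solvent, going from the gas phase to the SMD (solvation model based on density) continuum model of toluene at B3LYP-D3(BJ)/def2-SVP, in electronic energy, moves the barrier, counted from the reactant at its lowest located minimum, by 0.4 kcal/mol: the two values count as about the same. The choice of functional and basis set comes last. With the saddle point and the minima on both sides kept as optimised at B3LYP-D3(BJ)/def2-SVP, the barrier in electronic energy above the reactant at its lowest located minimum in the gas phase comes to 6.0 kcal/mol at B3LYP-D3(BJ)/def2-SVP, 7.3 kcal/mol at B3LYP-D3(BJ)/def2-TZVP, 10.7 kcal/mol at M06-2X/def2-TZVP, 8.5 kcal/mol at ωB97X-D/6-311+G(d,p) and 8.7 kcal/mol at ωB97M-V/def2-TZVP. The blind forecast of 13.0 kcal/mol for the barrier in electronic energy above the reactant at its lowest located minimum at ωB97M-V/def2-TZVP//B3LYP-D3(BJ)/def2-SVP in the gas phase turned out 4.3 kcal/mol too high.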